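Here is the problem as it is set. Take the step `CC[C@H:4]1C[N:7]1C>>CC[C-:4]1C[NH+:7]1C`, at B3LYP/def2-SVP on geometries from B3LYP-D3(BJ)/def2-SVP, in the gas phase. We want the barrier as electronic energy, counted from the minimum at the reactant end of the path. We also want the length of each forming or breaking bond at the transition state.

Let us start from the drawing. H4 sits on the ring carbon C4, which also bears the ethyl group, and N7 is the ring neighbour that bears the methyl group. C4-H4 breaks and N7-H4 forms, while the ring itself stays closed. The product is drawn with a negative formal charge on C4 and a positive one on N7. The three reacting atoms make a ring of three at the saddle point.

What would one expect from the structures alone? The forecaster reasoned that a hydrogen crossing between two directly bonded ring atoms should be forced into a tight triangle with awkward angles, and that the charge-separated product should find scant support with nothing around it, so the barrier should be very high. The hydrogen should sit roughly midway above the carbon-nitrogen bond, with the breaking bond well stretched and the forming bond already fairly short.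

Now to what this level of theory gives. On the energy, the blind forecast of 68.0 kcal/mol for the barrier in electronic energy above the minimum at the reactant end of the path at B3LYP/def2-SVP//B3LYP-D3(BJ)/def2-SVP in the gas phase came out 10.4 kcal/mol too low. For the forming bond, the blind forecast of 1.28 Å for N7-H4 at the transition state came out 0.07 Å too long, which counts as a hit. For the breaking bond, the forecast of 1.38 Å for C4-H4 came out 0.02 Å too long, which counts as a hit. As for the bond orders, the Wiberg bond order (IAO basis) of C4-H4 at the transition state, 0.42, is smaller than that of N7-H4, 0.49.

To sum up, the barrier is 78.4 kcal/mol in electronic energy, counted from the reactant, at B3LYP/def2-SVP in the gas phase. At the saddle point N7-H4 is 1.21 Å and C4-H4 is 1.36 Å.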